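Let us take this case the way a forecaster met it. What could the forecaster see? Only the drawn structures, the list of changing bonds, the method and the medium. What was hidden? Every number of the calculation.

You read the structures yourself. The reactant is `CN=C=O`, the product `C=NC=O`, and with labels the step is `O=[C:2]=[N:4][CH3:9]>>O=[CH:2][N:4]=[CH2:9]`. In the reactant H9 is one of the hydrogens on C9, and C9 is bonded to N4. In the product the former H9 is bonded to C2. Between the two pictures C2-H9 forms and C9-H9 breaks. C9-N4 rises to a double bond, and N4-C2 drops to a single bond. The reacting atoms C9, N4, C2 and H9 form a ring of four atoms at the transition state. One molecule stands on each side.

How did the forecaster reason from there? The forecaster reasoned that a hydrogen transfer in so small a ring should be strongly disfavoured. It reasoned that H9 would be poorly bonded to both carbons at once. In the forecaster's view the methyl carbon would give no help to a partly detached hydrogen. The forecaster thought that the linear cumulated unit would have to bend sharply to take up the hydrogen. A very high barrier was expected for these reasons. The forecaster judged that the product should lie above the reactant. It reasoned that the saddle point of such a step should therefore be late. The forecaster expected H9 to stand somewhat closer to C2 than to C9, with both distances expected to be beyond normal bond lengths.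

Now the calculation, geometry before energy. At the saddle point it gives C2-H9 at 1.35 Å and C9-H9 at 1.62 Å at the transition state. How far have the two bonds changed? A word on definitions: charges are IAO charges and bond orders are Wiberg bond orders in the IAO basis, at B3LYP-D3(BJ)/def2-SVP on the data set's geometries. On the forming bond, C2-H9 has made 55% of its change in bond order at the transition state, and on the breaking bond, C9-H9 has made 65% of its change in bond order. For the pair, on average the two forming and breaking bonds stand at 60% of their change in bond order. The two bonds of the skeleton appear as C9-N4 with a bond order of 1.28 and N4-C2 with a bond order of 1.44.

How high is the climb? For that you need a convention: energies are given in electronic energy at B3LYP-D3/TZVP in the gas phase, unless something else is named, and a barrier is counted from the reactant as the data set optimised it on its own. Bond orders and charges are ours, at B3LYP-D3(BJ)/def2-SVP on the geometries of the RGD1 data set; the energies are that set's own, at B3LYP-D3/TZVP; the set assigned the saddle point to this reaction with a trained classifier, and it reports no path followed from it at a DFT level. The calculation gives a barrier of 90.7 kcal/mol in electronic energy at B3LYP-D3/TZVP in the gas phase (above the reactant as the data set optimised it on its own). Between the two sides it gives a 21.7 kcal/mol reaction energy in electronic energy at B3LYP-D3/TZVP in the gas phase (between the molecules of the two sides, each as the data set optimised it on its own). For the way back it gives a 68.9 kcal/mol reverse barrier in electronic energy at B3LYP-D3/TZVP in the gas phase (above the product as the data set optimised it on its own).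

Now go through the items one by one. On the barrier: the blind forecast of 75.0 kcal/mol for the barrier in electronic energy at B3LYP-D3/TZVP in the gas phase (above the reactant as the data set optimised it on its own) came out 15.7 kcal/mol too low. On the position of the saddle point: the blind forecast that the transition state would be late does not hold: the saddle point is central. On the forming bond: the blind forecast of 1.40 Å for C2-H9 at the transition state came out 0.05 Å too long, which counts as a hit. On the breaking bond: the forecast of 1.46 Å for C9-H9 came out 0.16 Å too short.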